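`O=[C:4]1[CH2:7][C@:5](c2ccccc2F)(C(F)(F)F)[O:1]1`

C5 of `O=[C:4]1[CH2:7][C@:5](c2ccccc2F)(C(F)(F)F)[O:1]1` carries a fluorophenyl group, with its fluorine on the ring carbon next to the point of attachment, and a trifluoromethyl group. Its other two bonds go to the ring oxygen O1 and the methylene carbon C7, so C5 has no hydrogen and is the one stereocentre of the molecule. C7 has two hydrogens and links C5 to the carbonyl carbon C4. C4 has no hydrogen: it holds the carbonyl oxygen, which has no label, and is single-bonded to C7 and O1. The whole step as drawn is `O=[C:4]1[CH2:7][C@:5](c2ccccc2F)(C(F)(F)F)[O:1]1>>O=[C:4]=[O:1].Fc1ccccc1[C:5](C(F)(F)F)=[CH2:7]`.

The step drawn here, read from left to right, is a loss of carbon dioxide from a beta-lactone ([2+2] cycloreversion to an alkene).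

The ring of the reactant has four members, which run O1, C4, C7, C5 and back to O1. C4 and O1 make up the ester link of this ring. Two ring bonds break: C7-C4 and C5-O1. These two lie on opposite edges of the ring and share no atom. The other two edges stay bonded: C7-C5 rises to a double bond, and O1-C4 rises to a double bond. The four-membered ring therefore opens into two fragments, one with C4 and its two oxygens, the other with C5, C7 and the substituents. The carbonyl oxygen stays on C4 throughout. The carbon-fluorine bonds, the bond from C5 to the fluorophenyl ring and the two hydrogens on C7 are absent from the list of changes. What is new in the products is two sets of double bonds. C4 now bears a double bond to each oxygen, one of them O1, as `O=C=O`. C5 and C7 now share a double bond in `[CH2:7]=[C:5](c1ccccc1F)C(F)(F)F`, where C5 bears the fluorophenyl and trifluoromethyl groups and C7 is a methylene end.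

Counted from the reactant at its lowest located minimum; in this class one molecule passes through the saddle point; all at B3LYP-D3(BJ)/def2-SVP, geometries and harmonic frequencies too, as an ideal gas at 298.15 K and 1 atm. The Gibbs free energy of activation is the electronic barrier plus the changes in zero-point energy and thermal enthalpy, plus the entropy term, which is minus the temperature times the change in entropy. In electronic energy 38.8 kcal/mol, in free energy 36.6 kcal/mol: this reaction's correction comes to -2.2 kcal/mol. The entropy term alone comes to -0.4 kcal/mol: a single molecule keeps its translation and nearly all its rotation on the way to the saddle point. Over 170 counted reactions of the class: a median of -2.9 kcal/mol, -3.4 kcal/mol to -2.3 kcal/mol for four in five; here it lies over that range. What to try on a further reaction of the class: take off 2.9 kcal/mol, allow a margin of 0.6 kcal/mol; at least four cases in five stayed inside that. For this reaction the median correction gives 35.9 kcal/mol, the computed barrier 36.6 kcal/mol: a gap of 0.7 kcal/mol, outside the margin.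

How often such an estimate holds was counted on some computed cases of the class; for further cases it may hold less often.

This step's electronic barrier is better taken from ωB97M-V/def2-TZVP, which on the same geometries gives 47.3 kcal/mol.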